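`CC(C)(C=O)[C:5]#[CH:4].C[S:8][OH:9]`

You have two bonds to make, C4-H9 and C5-S8, and one to break, O9-H9, and you can see all three in `CC(C)(C=O)[C:5]#[CH:4].C[S:8][OH:9]>>CC(C)(C=O)[C:5](=[CH2:4])[S@@:8](C)=[O:9]`. What happens to the atoms? The alkyne `[CH:4]#[C:5]C(C)(C)C=O` meets `C[S:8][OH:9]`. H9 travels from O9 to C4, and S8 attaches to C5. C4-C5 is drawn triple on the left and double on the right, and S8-O9 goes from single to double. Now read the product `[CH2:4]=[C:5]([S@@:8](C)=[O:9])C(C)(C)C=O`: C4 has become a methylene end, and C5 carries the sulfur with its methyl group and its oxygen.

Next, make one change. Replace the formyl group with a 3-chlorophenyl group, keep the same partner, and you have `[CH:4]#[C:5]C(C)(C)c1cccc(Cl)c1`. Where does this change sit? The group stands on the carbon that also carries two methyl groups, and that carbon is joined to C5. Neither C4 nor C5 carries the group itself, and no atom that gains or loses a bond is its direct neighbour. The change lies one carbon away from the reacting atoms.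

That leaves you with some open questions. Does a change at this distance reach the barrier at all? Does it touch C5-S8, the bond nearest to it? Does it touch the passage of H9 from O9 to C4?

Take the energies now. For all of them, barriers are counted from the separated molecules; unless something else is named they are given in electronic energy, in the gas phase, at ωB97M-V/def2-TZVP//B3LYP-D3(BJ)/def2-SVP. What does the swap do to the barrier? In the calculation, from the 3-chlorophenyl member to the formyl member the barrier in electronic energy above the separated molecules at ωB97M-V/def2-TZVP//B3LYP-D3(BJ)/def2-SVP in the gas phase goes up by 3.3 kcal/mol, from 9.5 kcal/mol to 12.8 kcal/mol.

So what do the two transition states look like? For what comes next, bond orders are Wiberg bond orders in the IAO basis, at B3LYP-D3(BJ)/def2-SVP. Start with C5-S8, the new bond on the side of the group, and read it beside the other two. The two members are about the same in the mean share of their change in bond order that the three forming and breaking bonds have made, the share of its change in bond order that C4-H9 has made, the share of its change in bond order that C5-S8 has made, the share of its change in bond order that O9-H9 has made and the synchronicity, all at the transition state. Where on the path does each saddle point lie? Here, the transition state is central in both members.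

Now turn to H9, caught between O9 and C4. How do its two bonds compare within each member? O9-H9 and C4-H9 are about equally far along at the transition state of the 3-chlorophenyl member, and O9-H9 and C4-H9 are about equally far along at the transition state of the formyl member.

And where does the step end? The computed result is that the reaction energy in electronic energy between the separate, relaxed molecules of the two sides at ωB97M-V/def2-TZVP//B3LYP-D3(BJ)/def2-SVP in the gas phase for the 3-chlorophenyl member, -30.9 kcal/mol, and that for the formyl member, -30.2 kcal/mol, are about the same.

Take one more look at the two barriers: the barrier in electronic energy above the separated molecules at B3LYP-D3(BJ)/def2-SVP in the gas phase for the 3-chlorophenyl member, 3.2 kcal/mol, is lower than that for the formyl member, 6.2 kcal/mol.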